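`CC[N+:9](=[CH2:5])[O-:3].FC(F)[C:1]1=[CH:7]CCC1`

Let us start with what stays the same. In both reactions the nitrone `CC[N+:9](=[CH2:5])[O-:3]` meets a cyclopentene that carries one group on its alkene carbon C1, and the other alkene carbon, C7, carries a hydrogen. With the difluoromethyl member as our drawing, the whole step is `CC[N+:9](=[CH2:5])[O-:3].FC(F)[C:1]1=[CH:7]CCC1>>CC[N:9]1[CH2:5][C@@H:7]2CCC[C@:1]2(C(F)F)[O:3]1`. Two bonds form: C5-C7 joins the methylene end of the nitrone to the ring, and O3-C1 joins its oxygen to the carbon with the group. C5-N9 drops to a single bond, and C7-C1 drops to a single bond. A new ring of five atoms appears, made of O3, N9, C5, C7 and C1.

Now the one change. The difluoromethyl member has the partner `FC(F)[C:1]1=[CH:7]CCC1`, and the trifluoromethyl member has `FC(F)(F)[C:1]1=[CH:7]CCC1`: a hydrogen on the group's carbon in one, a fluorine in the other. That carbon is bonded directly to C1, and C1 gains a bond in this step. The varied group sits on a reacting atom.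

What does this swap do to the barrier? What happens at each of the two new bonds? And where does the step end in each case?

We begin with the height of the barrier, and for that we fix our convention: unless something else is named, an energy here is an electronic energy at ωB97M-V/def2-TZVP on geometries from B3LYP-D3(BJ)/def2-SVP in the gas phase and a barrier is counted from the separated molecules. For the swap itself, going from the trifluoromethyl member to the difluoromethyl member lowers the barrier in electronic energy above the separated molecules at ωB97M-V/def2-TZVP//B3LYP-D3(BJ)/def2-SVP in the gas phase by 1.1 kcal/mol, from 13.3 kcal/mol to 12.2 kcal/mol.

Let us look at the two transition states side by side. The bond to ask about now is O3-C1, the one closing on the carbon that bears the group. How long is it in each member, and what share of its change in bond order has it made? Then C5-C7, at the other alkene carbon: the same two questions. As for how far a bond has come, the bond orders are of Wiberg's kind, in the IAO basis, at B3LYP-D3(BJ)/def2-SVP. In the computed saddle points, the two members are about the same in the C5-C7 distance, the O3-C1 distance, the share of its change in bond order that C5-C7 has made and the share of its change in bond order that O3-C1 has made, all at the transition state.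

Where do these saddle points sit on the path? In the calculation, the transition state is early in both members.

The step ends in the fused products `CCN1C[C@@H]2CCC[C@]2(C(F)F)O1` and `CCN1C[C@@H]2CCC[C@]2(C(F)(F)F)O1`. For these two ends of the path, the reaction energy in electronic energy between the separate, relaxed molecules of the two sides at ωB97M-V/def2-TZVP//B3LYP-D3(BJ)/def2-SVP in the gas phase for the trifluoromethyl member, -38.5 kcal/mol, and that for the difluoromethyl member, -39.1 kcal/mol, are about the same.

Let us finish with the same pair of barriers from the method that made the geometries. Here the barrier in electronic energy above the separated molecules at B3LYP-D3(BJ)/def2-SVP in the gas phase for the trifluoromethyl member, 6.3 kcal/mol, is higher than that for the difluoromethyl member, 4.9 kcal/mol.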